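What does this step do to its molecule, and what should I allow for on its barrier when the kind of calculation differs?

Start with the drawing, `C[C@@H]1[N:8]([CH3:9])[C@@H:7]1C>>C[C@@H]1[N+:8]([CH2-:9])=[C:7]1C.[H][H]`, and with the groups at the reacting atoms: C7 bears a methyl group and H7, N8 bears the methyl carbon C9, and C9 carries H9 among its three hydrogens. A class here gathers steps in which the same bonds change; in this step a hydrogen-hydrogen bond forms, two carbon-hydrogen bonds break and a carbon-nitrogen single bond becomes a double bond; its fellow members are steps that start from one molecule, from two public data sets, recomputed here. Membership goes by the changing bonds and by which of them share an atom, not by what else the molecule bears; the largest member has 7 non-hydrogen atoms.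

Now take the step slowly. The reactant, `C[C@@H:7]1[C@H](C)[N:8]1[CH3:9]`, is an aziridine: a three-membered ring of N8, C7 and a further carbon, with a methyl group on each of the three ring atoms. That further carbon also bears a hydrogen. N8 is a neutral nitrogen with three single bonds, to C7, to C9 and to the further ring carbon. The two departing hydrogens come from two different carbons, and both of those carbons are bonded to N8. C7-H7 breaks, C9-H9 breaks, and H7-H9 forms, which gives the hydrogen molecule `[H][H]`. At the saddle point the reacting atoms H7, H9, C9, N8 and C7 form a ring of five atoms. The other product is `[CH2-:9][N+:8]1=[C:7](C)[C@@H]1C`. C7-N8 rises to a double bond within the ring, and C7 bears the methyl group alone outside it. N8 carries a positive formal charge, and C9 is a methylene end with a negative formal charge.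

Electronic energies in the gas phase, barriers from the minimum at the reactant end of the path; both levels on geometries from B3LYP-D3(BJ)/def2-SVP. This step's barrier reads 89.4 kcal/mol at M06-2X/def2-TZVP and 89.8 kcal/mol at ωB97M-V/def2-TZVP, a move by +0.4 kcal/mol. For that change the class's median is +0.1 kcal/mol over 49 steps computed alike; eight of ten lie between -0.5 kcal/mol and +0.5 kcal/mol; this step lies inside that span. In the median the class hardly moves, by +0.1 kcal/mol: what matters is the allowance; the barrier at ωB97M-V/def2-TZVP of a next step computed alike is estimated by its barrier at M06-2X/def2-TZVP with the class's median added, give or take 0.6 kcal/mol: eight of ten or more of the counted steps lay inside. Left as it stands, this step's 89.4 kcal/mol at M06-2X/def2-TZVP lies 0.4 kcal/mol from its barrier at ωB97M-V/def2-TZVP; with the median added the sum reads 89.5 kcal/mol and misses by 0.3 kcal/mol: within the allowance. The 49 steps counted include this step.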